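The reactant of `[H]/N=[CH:9]/[C:3](=[O:8])[C:1](N)=O>>[O+:8]#[C-:3].[H]/N=[CH:9]/[C:1](N)=O` is a chain of three carbons: the ketone carbon C3, double-bonded to O8, stands between an imine carbon, C9, and an amide carbon, C1. A carbon-carbon bond forms, two carbon-carbon bonds break and a carbon-oxygen double bond becomes a triple bond: this pattern the step shares with the other members of its class, steps that start from one molecule, all from two public data sets, all recomputed at one level. For the class it counts which bonds change and which of them share an atom, nothing else in the molecule; no member has more than 10 non-hydrogen atoms. Imine, ketone and amide thus stand in an unbroken row in one open-chain molecule. C9 carries one hydrogen and a double bond to a nitrogen that bears a hydrogen of its own. C1 carries a carbonyl oxygen and an amino group. C3 carries O8 and its two carbon neighbours, with nothing else attached. One molecule gives two. The two bonds that break both lie at C3: C1-C3 and C3-C9. The bond that forms, C1-C9, joins the two carbons that flank C3. At the transition state, C1, C3 and C9 form a three-membered ring, and O8 lies outside it. C3-O8 rises to a triple bond, and these two atoms make up carbon monoxide, drawn with a formal negative charge on C3 and a formal positive charge on O8. The second product is new in its C1-C9 bond: the imine carbon C9 now bears the amide carbon C1 directly. In this class one molecule passes through the saddle point; level, geometries and harmonic frequencies: B3LYP-D3(BJ)/def2-SVP; an ideal gas, 298.15 K, 1 atm; barriers count from the minimum at the reactant end of the path. From electronic to Gibbs free energy a barrier adds three changes: zero-point energy, thermal enthalpy, and entropy times minus the temperature. This step's barrier goes from 72.6 kcal/mol in electronic energy to 69.0 kcal/mol in free energy: by -3.6 kcal/mol. -0.4 kcal/mol is the entropy term by itself: translation and nearly all rotation of the single molecule carry through to the saddle point unchanged. 36 of this class's steps give a median correction of -3.1 kcal/mol; their middle four fifths span -4.4 kcal/mol to -2.2 kcal/mol; the step told here lies inside that range. Taking 3.1 kcal/mol off the electronic barrier of each of these steps gave the one in free energy to within 1.3 kcal/mol in at least four cases in five: the margin to keep. For this step the median correction gives 69.5 kcal/mol, the computed barrier 69.0 kcal/mol: a gap of 0.5 kcal/mol, inside the margin.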